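Look at the two molecules with nothing but the drawings to hand. The forecaster thought at once of a three-atom unit adding across a carbon-carbon double bond. Here is the whole step with its labels: `[CH2:7]=[O+:4][O-:3].O=C[C:1](Br)=[CH2:5]>>O=C[C@@:1]1(Br)[CH2:7][O:4][O:3][CH2:5]1`. To fix the names, partner A is `[CH2:7]=[O+:4][O-:3]`, which bears O3, O4 and C7, and partner B is `[CH2:5]=[C:1](Br)C=O`, which bears C1 and C5. You can read the bookkeeping off the drawing. C7-C1 forms and O3-C5 forms, so a ring closes. Count the product's ring as drawn: three carbons and two oxygens, five members. C7-O4 drops to a single bond, and C1-C5 drops to a single bond as well.

What did the forecaster make of that? The forecaster reasoned that only double-bond character is given up while new single bonds are made, so the step should release a great deal of energy. From that it expected a transition state that comes early on the path, with both forming bonds still long. Which of the two would be the shorter? The forecaster argued that the aldehyde group should make C5 the end that welcomes electrons, so that O3 would reach for it more closely. It thought that C1, carrying bromine and the aldehyde group, would be approached by C7 from a greater distance. And the height of the climb? The forecaster assumed a very reactive partner A, so that the barrier from the free molecules would be small. It reasoned that the two partners should attract each other into a complex, and that counting from this complex would push the barrier up.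

Now to the optimised saddle point, which has the endo shape, with the aldehyde's carbonyl group turned s-cis to the reacting C1-C5 double bond. Start with the carbon-carbon contact, where the geometry has C7-C1 measuring 2.67 Å at the transition state. On that distance, the forecast of 2.35 Å for C7-C1 came out 0.32 Å too short. For scale, the finished ring has C7-C1 measuring 1.55 Å at the product end of the path. Turn to the oxygen end and you find O3-C5 measuring 2.27 Å at the transition state. The forecast of 2.08 Å for O3-C5 came out 0.19 Å too short. In the finished ring the same pair shows O3-C5 measuring 1.42 Å at the product end of the path.

How far have the bonds come by then? You need a convention before you can say: the bond orders are of Wiberg's kind, in the IAO basis and the charges are IAO charges, at B3LYP-D3(BJ)/def2-SVP. With that settled, the bond order of C7-C1 at the transition state, 0.12, is smaller than that of O3-C5, 0.21. Set against the whole change that each bond goes through, C7-C1 stands at 6% of its change in bond order at the transition state, and O3-C5 stands at 9% of its change in bond order. The old double bonds tell you the same kind of thing from their side, with a C7-O4 bond order of 1.50 and a C1-C5 bond order of 1.66. Where on the path does that put the saddle point? The blind forecast that the transition state would be early holds: the transition state is early.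

Does charge move between the partners? In the calculation, partner A has given up 0.06 e of charge at the transition state.

Only now do you need energies, and again a convention comes before them: energies are given in electronic energy at M06-2X/def2-TZVP//B3LYP-D3(BJ)/def2-SVP in the gas phase, unless something else is named, and a barrier is counted from the complex of the two partners. What does the ring closure release? Between the two ends the calculation finds a reaction energy in electronic energy between the minima at the two ends of the path at M06-2X/def2-TZVP//B3LYP-D3(BJ)/def2-SVP in the gas phase that comes to -61.8 kcal/mol. What does bending the partners into shape cost? The answer is that the electronic distortion energy of partner A at B3LYP-D3(BJ)/def2-SVP in the gas phase, 1.3 kcal/mol, and that of partner B, 1.5 kcal/mol, are about the same. How high, finally, is the climb out of the complex? The saddle point stands at a barrier of 1.0 kcal/mol in electronic energy above the complex of the two partners at M06-2X/def2-TZVP//B3LYP-D3(BJ)/def2-SVP in the gas phase. Against that figure, the blind forecast of 8.5 kcal/mol for the barrier in electronic energy above the complex of the two partners at M06-2X/def2-TZVP//B3LYP-D3(BJ)/def2-SVP in the gas phase came out 7.5 kcal/mol too high.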